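In `FC(F)(F)/[C:6](=[CH:8]/[C:7](F)=[CH2:3])[CH3:5]>>FC(F)(F)[C:6](/[CH:8]=[C:7](/F)[CH3:3])=[CH2:5]`, H5-C3 has to form and H5-C5 has to break. H5 starts on the methyl carbon C5 and has to reach the methylene carbon C3. The chain between these two carbons runs through C6, C8 and C7, and the double bonds along it have to shift: C5-C6 rises to a double bond, C8-C7 rises to a double bond, C6-C8 drops to a single bond and C7-C3 drops to a single bond. The trifluoromethyl group stays on C6 and the fluorine stays on C7.

As drawn, from left to right, this step is a [1,5]-sigmatropic hydrogen shift.

The saddle point and the minima on both sides were optimised at B3LYP-D3(BJ)/def2-SVP, and each other level in this text is a single point on those geometries. So two things have to be known for each level: the height of the saddle point and the gap between the two minima. Does one number stand for this saddle point, or does each number belong to its level alone? How far apart do the levels lie?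

The reference has to be fixed next. Unless the sentence names something else, read every energy as electronic energy at B3LYP-D3(BJ)/def2-SVP in the gas phase and every barrier as measured from the reactant at its lowest located minimum.

How high is the saddle point at the level of its own geometry? The calculation arrives at a barrier of 37.3 kcal/mol at B3LYP-D3(BJ)/def2-SVP in the gas phase, in electronic energy, above the reactant at its lowest located minimum. And the two minima? Their gap comes out as a 2.1 kcal/mol reaction energy at B3LYP-D3(BJ)/def2-SVP in the gas phase, in electronic energy, between the reactant and the product, each at its lowest located minimum.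

Now the test of the basis set, with the functional held. One single point yields a barrier of 38.5 kcal/mol at B3LYP-D3(BJ)/6-31G(d)//B3LYP-D3(BJ)/def2-SVP in the gas phase, in electronic energy, above the reactant at its lowest located minimum. Its two minima are separated by a 1.9 kcal/mol reaction energy at B3LYP-D3(BJ)/6-31G(d)//B3LYP-D3(BJ)/def2-SVP in the gas phase, in electronic energy, between the reactant and the product, each at its lowest located minimum. How far is that barrier from the reference? From B3LYP-D3(BJ)/def2-SVP to B3LYP-D3(BJ)/6-31G(d)//B3LYP-D3(BJ)/def2-SVP the barrier, counted from the reactant at its lowest located minimum, rises by 1.2 kcal/mol; both barriers are in electronic energy in the gas phase.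

A further basis set has to be checked too. Here the computed height is a barrier of 37.8 kcal/mol at B3LYP-D3(BJ)/def2-TZVP//B3LYP-D3(BJ)/def2-SVP in the gas phase, in electronic energy, above the reactant at its lowest located minimum, and the minima stand apart by a 1.1 kcal/mol reaction energy at B3LYP-D3(BJ)/def2-TZVP//B3LYP-D3(BJ)/def2-SVP in the gas phase, in electronic energy, between the reactant and the product, each at its lowest located minimum. What is the distance from the reference this time? From B3LYP-D3(BJ)/def2-SVP to B3LYP-D3(BJ)/def2-TZVP//B3LYP-D3(BJ)/def2-SVP the barrier, counted from the reactant at its lowest located minimum, moves by 0.5 kcal/mol: the two values count as about the same; both barriers are in electronic energy in the gas phase.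

What happens under a second functional, tried on two basis sets? The saddle point comes to a barrier of 38.5 kcal/mol at ωB97X-D/def2-SVP//B3LYP-D3(BJ)/def2-SVP in the gas phase, in electronic energy, above the reactant at its lowest located minimum. Beside it stands a 0.9 kcal/mol reaction energy at ωB97X-D/def2-SVP//B3LYP-D3(BJ)/def2-SVP in the gas phase, in electronic energy, between the reactant and the product, each at its lowest located minimum. From B3LYP-D3(BJ)/def2-SVP to ωB97X-D/def2-SVP//B3LYP-D3(BJ)/def2-SVP the barrier, counted from the reactant at its lowest located minimum, rises by 1.2 kcal/mol; both barriers are in electronic energy in the gas phase.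

And on the other basis set? This single point returns a barrier of 39.0 kcal/mol at ωB97X-D/6-311+G(d,p)//B3LYP-D3(BJ)/def2-SVP in the gas phase, in electronic energy, above the reactant at its lowest located minimum. The minima are then separated by a 0.2 kcal/mol reaction energy at ωB97X-D/6-311+G(d,p)//B3LYP-D3(BJ)/def2-SVP in the gas phase, in electronic energy, between the reactant and the product, each at its lowest located minimum. From B3LYP-D3(BJ)/def2-SVP to ωB97X-D/6-311+G(d,p)//B3LYP-D3(BJ)/def2-SVP the barrier, counted from the reactant at its lowest located minimum, rises by 1.7 kcal/mol; both barriers are in electronic energy in the gas phase.

One functional remains to be asked. It brings a barrier of 40.0 kcal/mol at M06-2X/def2-TZVP//B3LYP-D3(BJ)/def2-SVP in the gas phase, in electronic energy, above the reactant at its lowest located minimum. For the two minima it brings a 0.6 kcal/mol reaction energy at M06-2X/def2-TZVP//B3LYP-D3(BJ)/def2-SVP in the gas phase, in electronic energy, between the reactant and the product, each at its lowest located minimum. From B3LYP-D3(BJ)/def2-SVP to M06-2X/def2-TZVP//B3LYP-D3(BJ)/def2-SVP the barrier, counted from the reactant at its lowest located minimum, rises by 2.7 kcal/mol; both barriers are in electronic energy in the gas phase.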